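Start with the drawing, as any chemist would: `C[N:5]1[C:9](=[O:8])[C:6](=O)[CH:3]=[C:2]1C=O>>C/[N:5]=[C:2](\C=O)[CH:3]=[C:6]=O.[C-:9]#[O+:8]`. The ring on the left has five atoms. N5 carries a methyl group and sits between C2 and C9. C9 bears the carbonyl oxygen O8, and its neighbour C6 bears a second carbonyl oxygen. C2 carries a formyl group and is double-bonded to C3, the one ring carbon with a hydrogen.

Both bonds that break, N5-C9 and C9-C6, belong to C9. On the right, C9 and O8 have left as carbon monoxide, N5-C2 rises to a double bond, C3-C2 drops to a single bond, and C6-C3 rises to a double bond. The step drawn here, read from left to right, is a loss of carbon monoxide from a pyrrole-2,3-dione to an imidoylketene.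

What should a chemist with only this drawing think? The forecaster reasoned that C9-C6 would be a weak bond between two electron-poor carbons. It thought that the lone pair on N5 would help C9 leave. The formyl group on C2 should ease the barrier a little. Against this, the amide-type N5-C9 bond should be strong, and the ring would have to bend to let C9 go.

For the whole step, the forecaster reasoned that the two ring sigma bonds would be traded for the carbon monoxide triple bond, a new carbon-nitrogen double bond and a ketene. It expected relief in the ring to help. It expected the lost amide delocalization and cyclic conjugation to count against the products. The forecaster concluded that the products would sit above the reactant in electronic energy.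

What follows is electronic energy at ωB97M-V/def2-TZVP on geometries from B3LYP-D3(BJ)/def2-SVP in the gas phase wherever nothing else is named, with each barrier counted from the reactant at its lowest located minimum. The calculation gives a 44.1 kcal/mol barrier in electronic energy above the reactant at its lowest located minimum at ωB97M-V/def2-TZVP//B3LYP-D3(BJ)/def2-SVP in the gas phase. The blind forecast of 36.0 kcal/mol for the barrier in electronic energy above the reactant at its lowest located minimum at ωB97M-V/def2-TZVP//B3LYP-D3(BJ)/def2-SVP in the gas phase was 8.1 kcal/mol too low.

That figure is for a motionless molecule, and there are other ways to quote the same saddle point. Zero-point energy is the vibrational energy that a molecule keeps even in its lowest state. Counting it brings a 40.4 kcal/mol barrier in electronic energy with zero-point energy above the reactant at its lowest located minimum at ωB97M-V/def2-TZVP//B3LYP-D3(BJ)/def2-SVP in the gas phase. Enthalpy comes next, with a 41.2 kcal/mol barrier in enthalpy above the reactant at its lowest located minimum at ωB97M-V/def2-TZVP//B3LYP-D3(BJ)/def2-SVP in the gas phase. Free energy appears as a 38.9 kcal/mol barrier in free energy (harmonic, 1 atm) above the reactant at its lowest located minimum at ωB97M-V/def2-TZVP//B3LYP-D3(BJ)/def2-SVP in the gas phase.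

The treatment of the low modes is the next thing to vary. That choice brings a 39.3 kcal/mol barrier in free energy (low modes after Grimme, 1 atm) above the reactant at its lowest located minimum at ωB97M-V/def2-TZVP//B3LYP-D3(BJ)/def2-SVP in the gas phase. The standard state is the last thing to vary. Here the calculation has a 38.9 kcal/mol barrier in free energy (harmonic, 1 M) above the reactant at its lowest located minimum at ωB97M-V/def2-TZVP//B3LYP-D3(BJ)/def2-SVP in the gas phase and a 39.3 kcal/mol barrier in free energy (low modes after Grimme, 1 M) above the reactant at its lowest located minimum at ωB97M-V/def2-TZVP//B3LYP-D3(BJ)/def2-SVP in the gas phase.

Then there is the question of where the count begins. The other starting point is the end of the path itself. There the calculation has a 44.1 kcal/mol barrier in electronic energy above the minimum at the reactant end of the path at ωB97M-V/def2-TZVP//B3LYP-D3(BJ)/def2-SVP in the gas phase.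

Now to where the step leads. The step comes with a reaction energy in electronic energy between the minima at the two ends of the path at ωB97M-V/def2-TZVP//B3LYP-D3(BJ)/def2-SVP in the gas phase that comes to 29.9 kcal/mol. Beside it stands a reaction energy in electronic energy between the minima at the two ends of the path at B3LYP-D3(BJ)/def2-SVP in the gas phase that comes to 38.4 kcal/mol. Next comes a reaction energy in electronic energy between the separate, relaxed molecules of the two sides at ωB97M-V/def2-TZVP//B3LYP-D3(BJ)/def2-SVP in the gas phase that comes to 29.2 kcal/mol. The blind forecast of 4.0 kcal/mol for the reaction energy in electronic energy between the separate, relaxed molecules of the two sides at ωB97M-V/def2-TZVP//B3LYP-D3(BJ)/def2-SVP in the gas phase was 25.2 kcal/mol too low.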